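Which bonds have to be made and which broken in `C[c:8]1o[c:2](C)[cH:3][cH:9]1.NC(=O)[CH:5]=[CH2:1]>>C[C@@:8]12O[C@@:2](C)([CH:3]=[CH:9]1)[C@@H:5](C(N)=O)[CH2:1]2`?

As drawn, from left to right, this step is a Diels-Alder reaction.

Two bonds form, C8-C1 and C2-C5, and no bond breaks. C8-C9 drops to a single bond, C3-C2 drops to a single bond, and C1-C5 drops to a single bond. C9-C3 rises to a double bond.

What are the two molecules on the left? The first, `C[c:8]1[cH:9][cH:3][c:2](C)o1`, is a furan: a five-membered ring of one oxygen and four carbons, in which the oxygen lies between C8 and C2, and C9 and C3 complete the ring. The second, `[CH2:1]=[CH:5]C(N)=O`, is acrylamide, with its double bond between C1 and C5.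

What sits at the atoms that gain new bonds? C8 and C2 each carry a methyl group. C5 carries the carbamoyl group and one hydrogen, and C1 is a methylene end with two hydrogens.

What stands on the right? The product `C[C@:8]12[CH:9]=[CH:3][C@:2](C)(O1)[C@@H:5](C(N)=O)[CH2:1]2` is one bicyclic molecule. C8, C9, C3, C2, C5 and C1 make up a six-membered ring, and the oxygen bridges C8 and C2 across it. C8, C2 and C5 are drawn as stereocentres.

A reaction energy is the difference between the separate, relaxed molecules of the two sides; all energies are electronic energies in the gas phase; the two levels differ in how the energy is computed, not in the structures: the geometries are those of B3LYP-D3(BJ)/def2-SVP.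

This step's reaction energy is -10.6 kcal/mol at B3LYP-D3(BJ)/def2-SVP and -5.2 kcal/mol at B3LYP-D3(BJ)/def2-TZVP, a shift of +5.4 kcal/mol.

For this class (4,069 counted steps), the same change of level shifts the reaction energy by +7.6 kcal/mol in the median, by +5.0 kcal/mol to +8.9 kcal/mol in eight of ten; this step is among those counted and lies inside that span.

For a further step of this class, add 7.6 kcal/mol to the value at B3LYP-D3(BJ)/def2-SVP, and the result estimates that step's reaction energy at B3LYP-D3(BJ)/def2-TZVP, with a margin of 2.6 kcal/mol, as far as that span reaches from the median; what the margin covers is the shift's spread among the counted steps, not the error of either level.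

On this step: -10.6 kcal/mol plus 7.6 kcal/mol gives -3.0 kcal/mol, where B3LYP-D3(BJ)/def2-TZVP gives -5.2 kcal/mol; the two values lie 2.2 kcal/mol apart, inside the margin. This step's reaction energy is better taken from ωB97M-V/def2-TZVP, which on the same geometries gives -15.1 kcal/mol.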